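I start at the reactant end, with every bond as drawn. The molecule is `O[C@@H:8]([C:1]#[N:3])[CH2:5][CH3:2]`. C8 carries a hydroxyl group, the cyano group through C1, and an ethyl chain through C5. C5 is bonded to C2, and C2 holds H2. C1 is triply bonded to N3.

Now the products. I get `[CH2:2]=[CH2:5]` and `O[CH:8]=[C:1]=[NH:3]`. I read off the changes one by one. N3-H2 forms. C2-H2 breaks. C5-C8 breaks. C2-C5 rises to a double bond. C8-C1 rises to a double bond. C1-N3 drops to a double bond.

I count the atoms involved: N3, C1, C8, C5, C2, H2. Six atoms, so the transition state is a ring of six. The hydrogen goes from one end of the chain to the nitrogen, and the chain is cut in the middle.

My questions are these. Where along the path does the transition state lie? Do the three bonds that form or break change in one stage or in several? How high is the barrier?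

I need conventions. For the bonds, bond orders are Wiberg bond orders in the IAO basis and charges are IAO charges. For the energies, the level is B3LYP-D3(BJ)/def2-SVP in the gas phase and the energies are given in electronic energy, unless something else is named; a barrier is counted from the minimum at the reactant end of the path.

I walk along the path. At my opening stop I look at three things: the distance between N3 and H2, the grip of C2 on H2, and the length of the cut bond. At this level, 25% into the stretch of the path in which the bonds change, the energy at B3LYP-D3(BJ)/def2-SVP stands at 37.6 kcal/mol; N3-H2 is 1.78 Å long (bond order 0.07), C2-H2 is 1.10 Å long (0.87), C5-C8 is 1.98 Å long (0.77).

I commit to that picture and move on. Next I want the top of the profile. What do the same three bonds look like there, and what is the energy? The calculation gives this answer: 61% into that stretch the energy stands at 65.0 kcal/mol; N3-H2 is 1.20 Å long (bond order 0.56), C2-H2 is 1.51 Å long (0.32), C5-C8 is 2.32 Å long (0.31).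

Is that point the saddle? At this level, the transition state lies at 61% of the stretch of the path in which the bonds change. In the calculation's classification, this is a late transition state.

Now the two breaking bonds. How do they compare at the saddle? According to the bond orders, C5-C8 and C2-H2 are about equally far along at the transition state.

Now the shape of the whole change. Is there any pause between events? The calculation says that along the path the bonds change in one stage.

Only the height remains. The path itself shows a barrier of 65.0 kcal/mol in electronic energy above the minimum at the reactant end of the path at B3LYP-D3(BJ)/def2-SVP in the gas phase, and a single-point energy on the same geometries yields a barrier of 73.8 kcal/mol in electronic energy above the minimum at the reactant end of the path at ωB97M-V/def2-TZVP//B3LYP-D3(BJ)/def2-SVP in the gas phase.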